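`CC[C:9]1([OH:1])[NH:6][C:8]1(C)N`

Notes for later, reading the drawing: ethyl and hydroxyl sit on C9, methyl and amino sit on C8, and the nitrogen N6 next to both carbons carries one hydrogen. The step as drawn: `CC[C:9]1([OH:1])[NH:6][C:8]1(C)N>>[H]/[N:6]=[C:9](/CC)[C:8](C)(N)[OH:1]`. What changes in this step is this: a carbon-oxygen bond forms, a carbon-nitrogen bond breaks, a carbon-oxygen bond breaks and a carbon-nitrogen single bond becomes a double bond; the class of this step holds steps that start from one molecule, taken from two public data sets and computed anew, that share one pattern of such changes with it. Of a structure only the changing bonds, and which of them have an atom in common, decide on membership; 10 non-hydrogen atoms is the largest member's size. The reactant is an aziridine: N6, C8 and C9 close a three-membered ring, and neither ring carbon bears a hydrogen. Each ring carbon is bonded to two heteroatoms: N6 on both, O1 as the second one on C9, the amino nitrogen as the second one on C8. Three of the four reacting atoms are the ring atoms; O1 is the fourth, outside the ring. Now the changes, one bond at a time. C9-O1 breaks. C8-O1 forms, on the neighbouring carbon. C8-N6 breaks, and this opens the ring. C9-N6 rises to a double bond. At the saddle point the reacting atoms O1, C8, N6 and C9 form a ring of four atoms. The product is an open chain. New in it are the double bond C9-N6, an imine with one hydrogen on N6 and with ethyl and C8 on C9, and the bond C8-O1, with hydroxyl and amino now on one carbon, C8, beside its methyl group. In this class one molecule passes through the saddle point; its barriers here are measured from the minimum at the reactant end of the path, at B3LYP-D3(BJ)/def2-SVP, on that level's own geometries and harmonic frequencies, the gas ideal at 1 atm, 298.15 K. A Gibbs free energy of activation adds to the electronic barrier the changes in zero-point energy, thermal enthalpy and, times minus the temperature, entropy. For this step the calculation gives 39.8 kcal/mol in electronic energy and 37.7 kcal/mol in free energy: its correction is -2.1 kcal/mol. In the 134 steps counted for this class the median correction is -2.9 kcal/mol, four in five from -4.4 kcal/mol to -1.5 kcal/mol; this step's correction lies inside that range. On a further step of the class take 2.9 kcal/mol off the electronic barrier and keep a margin of 1.5 kcal/mol: that held in at least four of five counted steps. Applied here the rule yields 36.9 kcal/mol, the calculation 37.7 kcal/mol; that leaves 0.8 kcal/mol, which is inside the margin.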